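On the left of `COc1ccccc1[C@@H:4]1[CH2:8][C:5](=O)[O:1]1>>COc1ccccc1[CH:4]=[CH2:8].O=[C:5]=[O:1]`, C4 carries one hydrogen and an aryl ring, and that aryl ring has a methoxy group on the carbon next to its point of attachment; C8 beside it is a methylene with two hydrogens, and C5 is a carbonyl carbon. The step drawn here, read from left to right, is a loss of carbon dioxide from a beta-lactone ([2+2] cycloreversion to an alkene).

The reactant is a cyclic ester whose ring has four atoms, three carbons and one oxygen. Around that ring the atoms run C4, C8, C5, O1, and O1 closes back onto C4. C4 is the stereocentre of the reactant, and the product side has no stereocentre. The right side holds two separate molecules. One is `[CH2:8]=[CH:4]c1ccccc1OC`, an aryl alkene with C4 as the alkene carbon bonded to the aryl ring and C8 as the methylene end. The other is `O=[C:5]=[O:1]`, carbon dioxide, with C5 in the middle between O1 and the former carbonyl oxygen. Two ring bonds break: C8-C5 and C4-O1. No pair of atoms that stands apart on the left is newly joined on the right. C8-C4 rises to a double bond, and O1-C5 rises to a double bond.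

A reaction energy is the difference between the separate, relaxed molecules of the two sides; one set of geometries, optimised at B3LYP-D3(BJ)/def2-SVP, serves both levels; the comparison is of electronic energies in the gas phase. At B3LYP/def2-SVP this step's reaction energy is -12.9 kcal/mol; at B3LYP-D3(BJ)/def2-SVP it is -9.2 kcal/mol; that is a shift of +3.7 kcal/mol. Among the 172 steps counted for this class, the median shift is +4.2 kcal/mol and eight of ten fall between +3.4 kcal/mol and +4.8 kcal/mol; this step is among those counted and lies inside that span. On a further step of the class, add 4.2 kcal/mol to its reaction energy at B3LYP/def2-SVP to estimate the one at B3LYP-D3(BJ)/def2-SVP, usually to within 0.8 kcal/mol, as far as that span reaches from the median; that margin is on the change of level alone. On this step: -12.9 kcal/mol plus 4.2 kcal/mol gives -8.7 kcal/mol; the calculation at B3LYP-D3(BJ)/def2-SVP has -9.2 kcal/mol, a gap of 0.5 kcal/mol, inside the margin.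

How often such an estimate holds was counted on some computed cases of the class; for further cases it may hold less often.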